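Of the bonds to be made and broken in `O=[C:7]1[CH2:9][CH2:2][O:3]1>>O=[C:7]=[O:3].[CH2:9]=[CH2:2]`, what becomes of C9-C7, C2-O3, C9-C2 and O3-C7?

The step drawn here, read from left to right, is a loss of carbon dioxide from a beta-lactone ([2+2] cycloreversion to an alkene).

Which bonds are gone on the product side? C9-C7 breaks, and C2-O3 breaks. Each is a single bond of the four-membered ring in the reactant `O=[C:7]1[CH2:9][CH2:2][O:3]1`, whose ring atoms are C7, C9, C2 and O3.

Which bonds are new in kind? C9-C2, a single bond in the ring, rises to a double bond. O3-C7, also a single bond in the ring, rises to a double bond.

Which molecules stand on the product side? C7 and O3 belong to carbon dioxide, `O=[C:7]=[O:3]`. C9 and C2 make up ethene, `[CH2:9]=[CH2:2]`.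

What sits at the reacting atoms? C7 carries the carbonyl oxygen of the reactant. C9 and C2 are methylene groups, each with two hydrogens and no substituent.

In this class one molecule becomes two; energies, geometries and harmonic frequencies alike come from B3LYP-D3(BJ)/def2-SVP, gas phase; each reaction energy is the difference between the separate, relaxed molecules of the two sides: what the product side has, less what the reactant side has. The correction of this step is -3.9 kcal/mol: its reaction energy is -9.4 kcal/mol in electronic energy and -13.3 kcal/mol with zero-point energy. The correction is a change in zero-point energy, the energy that every vibration keeps even at absolute zero: two molecules made from one have fewer vibrations together than the one had. Across all classes, over 8,144 computed steps in which one molecule becomes two (none larger than 24 non-hydrogen atoms), the median of the corrections is -3.8 kcal/mol and four in five fall between -5.0 kcal/mol and -2.4 kcal/mol; for a step whose class is not counted, that gives: electronic reaction energy less 3.8 kcal/mol, margin 1.4 kcal/mol. Set apart as this class, 172 counted steps show a median correction of -2.6 kcal/mol, with -3.2 kcal/mol to -2.3 kcal/mol for four in five; the step told here stands under that range. The reaction energy with zero-point energy of a further step of this class is estimated by its electronic reaction energy less 2.6 kcal/mol, the margin being 0.6 kcal/mol, as far as that range reaches from the median; what the margin covers is the correction's spread, not the error of a reaction energy. Here the rule by the count of molecules yields -13.2 kcal/mol and the calculation -13.3 kcal/mol: a gap of 0.1 kcal/mol, inside that rule's margin of 1.4 kcal/mol. With the class known, -9.4 kcal/mol less 2.6 kcal/mol comes to -12.0 kcal/mol, which leaves 1.3 kcal/mol to the computed -13.3 kcal/mol, outside the class's margin of 0.6 kcal/mol; of the two the rule by the count of molecules lands nearer.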